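Start with what hangs on the reacting atoms of `C[C:6]([O:4][C@@H:3](c1cccnc1)[CH:9]=[CH2:2])=[CH2:7]`. C3 carries a pyridyl ring and is bonded to O4 and to the vinyl group C9-C2. O4 is also bonded to C6, which bears a methyl group and the methylene end C7. To reach `C[C:6](=[O:4])[CH2:7][CH2:2]/[CH:9]=[CH:3]\c1cccnc1`, the bond C7-C2 forms and the bond O4-C3 breaks. In the same step C6-O4 rises to a double bond, C3-C9 rises to a double bond, C7-C6 drops to a single bond and C9-C2 drops to a single bond. The reacting atoms make up a ring of six at the transition state, in the boat shape.

From the structures alone, the forecaster pictured one pericyclic event with no intermediate. The forecaster reasoned that the methyl group on C6 should ease the step somewhat. It reasoned that the pyridyl ring would help by conjugating with the emerging C3-C9 double bond, and that the ring nitrogen would take back part of that help. The boat shape was expected to cost extra through eclipsing, and the forecaster thought the path toward a cis alkene would add to the price. For the energy balance, the forecaster argued that trading an ether linkage and an alkene for a ketone carbonyl should release plenty of energy, while the cis geometry would waste some of the gain from conjugation.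

Now the energies need a convention: what follows is electronic energy at ωB97M-V/def2-TZVP on geometries from B3LYP-D3(BJ)/def2-SVP in the gas phase wherever nothing else is named, with each barrier counted from the reactant at its lowest located minimum. For this saddle point the calculation finds a barrier in electronic energy above the reactant at its lowest located minimum at ωB97M-V/def2-TZVP//B3LYP-D3(BJ)/def2-SVP in the gas phase that comes to 34.7 kcal/mol. Against that figure, the blind forecast of 32.0 kcal/mol for the barrier in electronic energy above the reactant at its lowest located minimum at ωB97M-V/def2-TZVP//B3LYP-D3(BJ)/def2-SVP in the gas phase lies 2.7 kcal/mol under the calculated value. The product side comes out with a -20.8 kcal/mol reaction energy in electronic energy between the separate, relaxed molecules of the two sides at ωB97M-V/def2-TZVP//B3LYP-D3(BJ)/def2-SVP in the gas phase. The blind forecast of -20.0 kcal/mol for the reaction energy in electronic energy between the separate, relaxed molecules of the two sides at ωB97M-V/def2-TZVP//B3LYP-D3(BJ)/def2-SVP in the gas phase lies 0.8 kcal/mol over the calculated value and counts as a hit.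

The starting point of the count can be moved. Taking the other zero, one gets a barrier in electronic energy above the minimum at the reactant end of the path at ωB97M-V/def2-TZVP//B3LYP-D3(BJ)/def2-SVP in the gas phase that comes to 29.9 kcal/mol.

The method can be changed too, on the same geometries: the barrier in electronic energy above the reactant at its lowest located minimum in the gas phase, always with the saddle point and the minima on both sides as optimised at B3LYP-D3(BJ)/def2-SVP, comes to 27.7 kcal/mol at B3LYP-D3(BJ)/def2-SVP, 26.4 kcal/mol at B3LYP-D3(BJ)/def2-TZVP, 35.6 kcal/mol at M06-2X/def2-TZVP and 34.7 kcal/mol at ωB97M-V/def2-TZVP. Measured from the geometry's own method, set against B3LYP-D3(BJ)/def2-SVP, B3LYP-D3(BJ)/def2-TZVP//B3LYP-D3(BJ)/def2-SVP lowers the barrier, counted from the reactant at its lowest located minimum, by 1.3 kcal/mol, both in electronic energy in the gas phase. With the other functional, set against B3LYP-D3(BJ)/def2-SVP, M06-2X/def2-TZVP//B3LYP-D3(BJ)/def2-SVP raises the barrier, counted from the reactant at its lowest located minimum, by 7.9 kcal/mol, both in electronic energy in the gas phase.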